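Start with the bonds: which ones have to be made, and which ones have to be broken, in `COC(=O)Oc1cccc([C:5]#[N+:4][S-:2])c1.[CH:6]#[CH:8]>>COC(=O)Oc1cccc(-[c:5]2[n:4][s:2][cH:8][cH:6]2)c1`? As drawn, from left to right, this step is a 1,3-dipolar cycloaddition of a nitrile sulfide to an alkyne.

Take the left side one molecule at a time. `COC(=O)Oc1cccc([C:5]#[N+:4][S-:2])c1` is the nitrile sulfide. Its reacting chain runs C5, N4, S2: C5 is joined to N4 by a triple bond, N4 carries the formal positive charge, and the terminal S2 carries the formal negative charge. What sits on C5? A benzene ring, and meta to C5 that ring bears an oxygen linking it to a methyl carbonate group. The partner, `[CH:6]#[CH:8]`, is ethyne: C6 and C8 are joined by a triple bond, each carries one hydrogen, and neither carries any substituent.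

Now the changes. Two bonds form: C5-C6 at the carbon end of the chain and S2-C8 at the sulfur end. Does anything break? No pair of atoms comes apart in the drawing. C5-N4 and C6-C8 both remain as links, each drawn as a triple bond on the left and as a ring bond on the right.

What is new in `COC(=O)Oc1cccc(-[c:5]2[cH:6][cH:8][s:2][n:4]2)c1`? A five-membered isothiazole ring, closed by those two new bonds, and no formal charges remain. C5 now bears the aryl ring along with C6, S2 now bears C8, and C6 and C8 each keep their hydrogen. The methyl carbonate group is the same on both sides.

Counted from the separated molecules: electronic energies, gas phase, geometries from B3LYP-D3(BJ)/def2-SVP throughout. The barrier of this step: 10.7 kcal/mol at M06-2X/def2-TZVP; 9.2 kcal/mol at ωB97M-V/def2-TZVP; the move, -1.5 kcal/mol. Over 298 steps of the class, computed alike, that change has a median of -1.8 kcal/mol; its middle eight tenths run from -2.5 kcal/mol to -1.2 kcal/mol: this step lies inside that span. In eight of ten or more of these steps the class's median, added to the barrier at M06-2X/def2-TZVP, gave the barrier at ωB97M-V/def2-TZVP to within 0.7 kcal/mol: on a next step of the class computed alike allow for that much. Held against this step: the sum, 8.9 kcal/mol, lies 0.3 kcal/mol from the barrier at ωB97M-V/def2-TZVP, 9.2 kcal/mol: inside the allowance.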